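`C[C:9](=[CH2:1])[C:8](c1ccc(F)cc1)=[N+:7]=[N-:6]`

To make: C1-N6, the new bond in `C[C:9](=[CH2:1])[C:8](c1ccc(F)cc1)=[N+:7]=[N-:6]>>C[C:9]1=[C:8](c2ccc(F)cc2)[N:7]=[N:6][CH2:1]1`. To undo: the double bond C1-C9, which drops to a single bond. The step drawn here, read from left to right, is a 1,5-electrocyclisation of a vinyldiazo compound to a 3H-pyrazole. C9-C8 rises to a double bond. The link from the diazo carbon C8 to the inner nitrogen N7 is drawn double on the left and single on the right. The left side is an open chain: C1 is a terminal methylene carbon with two hydrogens, double-bonded to C9. C9 carries a methyl group and is joined to C8. C8 carries a para-fluorophenyl group and the diazo unit, where N7 bears the formal plus charge and N6, the end nitrogen, the formal minus charge. The right side is a five-membered ring with two adjacent nitrogens. Its atoms in order are C1, C9, C8, N7 and N6, and the closing link runs from N6 back to C1. C1 is now a ring methylene with its two hydrogens, between C9 and N6. The methyl group stands on one end of the ring's carbon-carbon double bond, at C9, and the para-fluorophenyl group on the other, at C8. N7 and N6 are drawn with a double bond between them and carry no formal charge. Both levels are run on one set of geometries, from B3LYP-D3(BJ)/def2-SVP; all energies are electronic energies in the gas phase; a reaction energy is the difference between the reactant and the product, each at its lowest located minimum. For this step the calculation gives a reaction energy of -11.1 kcal/mol at B3LYP-D3(BJ)/def2-SVP and of -16.8 kcal/mol at ωB97M-V/def2-TZVP: the reaction energy shifts by -5.7 kcal/mol. Within the class, over 97 counted steps, the median shift is -6.7 kcal/mol, with eight of ten between -7.8 kcal/mol and -5.7 kcal/mol; this step is among those counted and lies at the upper end of that span. For a further step of this class, the reaction energy at ωB97M-V/def2-TZVP is estimated as the one at B3LYP-D3(BJ)/def2-SVP less 6.7 kcal/mol, usually to within 1.1 kcal/mol (how far the span above reaches from its median); it is the shift's spread that the margin measures: how near either level comes to the true value is another matter. For this step the rule yields -11.1 kcal/mol less 6.7 kcal/mol, that is -17.8 kcal/mol; the calculation at ωB97M-V/def2-TZVP has -16.8 kcal/mol; 1.0 kcal/mol apart, inside the margin.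

How often such an estimate holds was counted on some computed cases of the class; for further cases it may hold less often.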